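In `C[C:1](=[C:9]=O)/[C:8](C)=[CH:4]/N`, C1 bears a methyl group and is doubly bonded to C9, the carbon that carries the oxygen. C1 is also joined to C8, which has a methyl group of its own and a double bond to C4. C4 holds one hydrogen and the amino group. The four labelled carbons make up a chain that runs from C9 over C1 and C8 to C4.

What has to change to reach `C[C@@:1]12[C:9](=O)[C@:8]1(C)[C@H:4]2N`? C1-C4 forms and C8-C9 forms. In the product C1 and C8 each belong to both three-membered rings, the one closed through C9 and the one closed through C4. C1-C9 drops to a single bond, and C8-C4 drops to a single bond. The carbonyl oxygen stays on C9 and the amino group stays on C4. At the saddle point the reacting atoms form a ring of four atoms.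

Where do the geometries come from? The saddle point and the minima on both sides of it were optimised at B3LYP-D3(BJ)/def2-SVP in the gas phase. The remaining levels are single points on those structures. As a convention for what comes next, unless something else is named, an energy here is an electronic energy at B3LYP-D3(BJ)/def2-SVP in the gas phase, and a barrier is counted from the minimum at the reactant end of the path.

How high is the barrier, and how does the number depend on the level named with it? The calculation gives the following answer: on the geometries optimised at B3LYP-D3(BJ)/def2-SVP, the saddle point's and those of the minima on both sides, the barrier in electronic energy above the minimum at the reactant end of the path in the gas phase comes to 43.2 kcal/mol at B3LYP/def2-SVP, 43.0 kcal/mol at M06-2X/def2-TZVP, 44.6 kcal/mol at ωB97M-V/def2-TZVP and 43.2 kcal/mol at B3LYP-D3(BJ)/def2-SVP.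

What does the step cost or return between its two ends? At the geometry's own level the calculation gives a reaction energy of 21.2 kcal/mol in electronic energy between the minima at the two ends of the path at B3LYP-D3(BJ)/def2-SVP in the gas phase. With the dispersion term left out it gives a reaction energy of 21.0 kcal/mol in electronic energy between the minima at the two ends of the path at B3LYP/def2-SVP//B3LYP-D3(BJ)/def2-SVP in the gas phase. The next functional gives a reaction energy of 17.5 kcal/mol in electronic energy between the minima at the two ends of the path at M06-2X/def2-TZVP//B3LYP-D3(BJ)/def2-SVP in the gas phase. The remaining one gives a reaction energy of 18.5 kcal/mol in electronic energy between the minima at the two ends of the path at ωB97M-V/def2-TZVP//B3LYP-D3(BJ)/def2-SVP in the gas phase.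

How does the barrier move against the geometry's own level? Taking the dispersion term by itself, at B3LYP-D3(BJ)/def2-SVP, in electronic energy, the D3(BJ) dispersion term moves the barrier, counted from the minimum at the reactant end of the path, by 0.0 kcal/mol, which counts as about the same. For the next functional, going from B3LYP-D3(BJ)/def2-SVP to M06-2X/def2-TZVP//B3LYP-D3(BJ)/def2-SVP, in electronic energy in the gas phase, moves the barrier, counted from the minimum at the reactant end of the path, by 0.2 kcal/mol, which counts as about the same. For the remaining one, going from B3LYP-D3(BJ)/def2-SVP to ωB97M-V/def2-TZVP//B3LYP-D3(BJ)/def2-SVP, in electronic energy in the gas phase, raises the barrier, counted from the minimum at the reactant end of the path, by 1.5 kcal/mol.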